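Study notes on one pair. The trifluoromethoxy member: `COC(=O)[N-:5][N+:4](C)=[CH2:1].FC(F)(F)OC[C:2]#[CH:3]>>COC(=O)[N:5]1[N:4](C)[CH2:1][CH:3]=[C:2]1COC(F)(F)F`. The methoxycarbonyloxy member: `COC(=O)[N-:5][N+:4](C)=[CH2:1].COC(=O)OC[C:2]#[CH:3]>>COC(=O)OC[C:2]1=[CH:3][CH2:1][N:4](C)[N:5]1C(=O)OC`. The two reactions shown share their class: either one, taken from left to right as drawn, is a 1,3-dipolar cycloaddition of an azomethine imine to an alkyne.

Same in both: the azomethine imine on the left-hand side and the reacting atoms it brings. It is the chain C1, N4, N5. C1 is a methylene end, double-bonded to N4; N4 carries a methyl group and the formal positive charge; N5 carries the formal negative charge and a methoxycarbonyl group. The second molecule on the left is a terminal alkyne, with C2 triple-bonded to C3, a hydrogen on C3 and a methylene on C2. The right-hand side of each member is a single molecule with a five-membered ring of N5, N4, C1, C3 and C2, and it has no formal charges. Two new bonds close that ring: C1-C3 forms and N5-C2 forms. C1-N4 drops to a single bond. C3-C2, a triple bond on the left, is a double bond on the right.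

Now the one change: the trifluoromethoxy member has a trifluoromethoxy group where the methoxycarbonyloxy member has a methoxycarbonyloxy group. On the left, that group stands on the methylene attached to C2, with that methylene between the group's oxygen and the reacting carbon. The group is on no atom whose bonds change. On the right, it stands on the same methylene, outside the ring, next to the ring carbon C2 that carries the bond to N5.

What is compared throughout is the electronic reaction energy in the gas phase; the same structures, those optimised at B3LYP-D3(BJ)/def2-SVP, are used at both levels; either member's reaction energy is a difference between the separate, relaxed molecules of the two sides: right-hand side less left-hand side; lower means more negative or less positive, and a lower member is named only where the two differ by more than 1.0 kcal/mol. At M06-2X/def2-TZVP the trifluoromethoxy member shows a reaction energy of -67.1 kcal/mol, the methoxycarbonyloxy member one of -63.2 kcal/mol; the two differ by 3.9 kcal/mol, with the trifluoromethoxy member the lower. At ωB97M-V/def2-TZVP the reaction energy of the trifluoromethoxy member is -70.5 kcal/mol and that of the methoxycarbonyloxy member -66.3 kcal/mol: the trifluoromethoxy member is lower in reaction energy by 4.2 kcal/mol. The difference, the methoxycarbonyloxy member's reaction energy less the trifluoromethoxy member's, is itself a reaction energy: that of a formal exchange, the methoxycarbonyloxy member's reaction run forwards and the trifluoromethoxy member's run backwards. The trifluoromethoxy member's reaction energy shifts by -3.4 kcal/mol between M06-2X/def2-TZVP and ωB97M-V/def2-TZVP; the methoxycarbonyloxy member's shifts by -3.1 kcal/mol; the difference reads +3.9 kcal/mol at M06-2X/def2-TZVP and +4.2 kcal/mol at ωB97M-V/def2-TZVP and so changes by 0.3 kcal/mol. Within the class (263 counted pairs from 257 reactions), a pair's difference changes by a median of 0.3 kcal/mol, against 3.2 kcal/mol for a reaction energy alone, both as sizes; in eight pairs out of ten the change is 0.6 kcal/mol or less; 212 pairs can be ranked at M06-2X/def2-TZVP, and at ωB97M-V/def2-TZVP the ranking is unchanged in 202, reversed in none and lost, as too close, in 10; the pairs counted for the class include this pair. For a pair of the class that was not counted, the difference at ωB97M-V/def2-TZVP can be put equal to the one at M06-2X/def2-TZVP, a rule that is off by 0.6 kcal/mol or less eight times out of ten; the ranking is kept in 202 of 212 ranked pairs; a difference changes by 0.3 kcal/mol in the median, a reaction energy on its own shifts by 3.2 kcal/mol: at least twice as much; the 0.6 kcal/mol reflects how the differences scatter, not how accurate either level is. For this pair the rule is off by 0.3 kcal/mol, a miss within the 0.6 kcal/mol that covers eight pairs in ten; at M06-2X/def2-TZVP as at ωB97M-V/def2-TZVP, the lower reaction energy belongs to the trifluoromethoxy member.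

How often such an estimate holds was counted on some computed cases of the class; for further cases it may hold less often.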